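The groups next to the metal come first in the reading of this nickel complex, drawn here with its step: `[Ni:6]([CH2:3][CH2:1]c1ccc(cc1Cl)NC(=O)Cn1c(c(nc2ccccc12)C)=O)(<-[P:2](C1CCCCC1)(C1CCCCC1)C1CCCCC1)[Cl:5]>>[NiH:6]<-1(<-[P:2](C2CCCCC2)(C2CCCCC2)C2CCCCC2)([Cl:5])<-[CH:1](=[CH2:3]1)c1ccc(NC(=O)Cn2c3ccccc3nc(C)c2=O)cc1Cl`. The ligands on Ni6 at the start include tricyclohexylphosphine and chloride. Beside them on Ni6 stands an alkyl chain, joined through C3 to C1, and C1 carries an aryl ring with a chlorine ortho to that bond. At the para position of the same ring, an amide nitrogen leads through a carbonyl and a methylene to the ring nitrogen of a methylquinoxalinone. At the start H1 and C1 are held by Ni6 in an agostic contact that is not drawn. The step is the loss of a beta hydrogen from a nickel alkyl to the metal. By the drawing, Ni6-H1 forms, and C1-H1 breaks; C1 joins Ni6 as part of the bound alkene. The source of energies and geometries is a neural network potential named OrbMol v2. The complex was taken as a singlet throughout.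

The forecaster had the structures, the type of step, the method and a remark on the start, but no number. The forecaster reasoned that much of the approach was already paid for: the metal had its open site, the ring through Ni6, C3, C1 and H1 had formed, and the C1-H1 bond was already stretched. What remained, the forecaster judged, was a short slide of H1 from C1 to Ni6, with C1 swinging in as the second alkene carbon. Several factors seemed to keep the barrier low: nickel's compact orbitals, a metal enriched by a strongly donating phosphine that could feed the antibonding orbital of the breaking bond, and a chloride that offered little opposition to the incoming hydride. It also expected some help from the benzylic position of C1, as the forming alkene would share electrons with the aryl ring. Against this the forecaster set the crowding from the ortho chlorine and the phosphine as C1 drew in, the stabilised agostic resting state, and an electron-poor ring that would release hydride a little less readily. The remote amide and quinoxalinone were judged to matter little. The saddle point was pictured as product-like in its nickel-hydrogen distance, with that bond almost finished.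

The geometry of the step comes first, with the bond that forms on Ni6. Ni6-H1 is 1.61 Å at the start, 1.44 Å at the saddle and 1.44 Å at the end. The same distance carries the first verdict on the forecast. The guess for Ni6-H1 at the saddle point, 1.48 Å, proved 0.04 Å too long. At the start C1-H1 reads 1.24 Å, and no length is given for C1-H1 at the saddle, where the method is less sure. At the start Ni6-C1 comes to 2.10 Å, and C3-C1 passes from 1.47 Å through 1.39 Å at the saddle to 1.36 Å. The other bonds at the metal read as follows: Ni6-C3 passes from 1.89 Å at the start to 2.01 Å at the transition state; Ni6-P2 passes from 2.28 Å at the start to 2.20 Å in the transition state and to 2.14 Å at the end. Ni6-Cl5 is 2.17 Å at the start, 2.22 Å at the saddle and 2.24 Å at the end. On Ni6, C3 lies opposite P2 at the start and the former H1 opposite Cl5 at the end, and no rearranged form was examined.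

The energies come next. OrbMol v2 imitates ωB97M-V/def2-TZVPD, and a small network taught at that level on similar steps corrected its electronic energies. The electronic energies contain no zero-point energy, while a hydrogen moves in this step. Energies are gas-phase electronic energy, counted from the starting minimum. The step takes a climb of 1.9 kcal/mol to the saddle point. One initial conformer stands behind the barrier. The second figure of the forecast is the barrier itself. The guess for the barrier, 7.0 kcal/mol, ended up 5.1 kcal/mol too high. The two ends of the step then stand as follows. The end minus the start is -0.2 kcal/mol, too little to call one the lower. In one direction, forward or back, the barrier is near the method's error.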